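In `C[CH:1]=[N+:7]=[N-:2]` the carbon C1 carries a methyl group and a hydrogen, and it is bound to N7, the middle atom of a chain that ends in N2. In `C[C:8](C)=[CH:9]C1CC1` the double bond joins C8, which bears two methyl groups, to C9, which bears a hydrogen and a cyclopropyl group. The two ends of that double bond are unlike, so the chain can add to it in two senses, and either sense closes a ring of five atoms.

One sense is drawn in `C[CH:1]=[N+:7]=[N-:2].C[C:8](C)=[CH:9]C1CC1>>C[C@@H:1]1[N:7]=[N:2][C:8](C)(C)[C@H:9]1C1CC1`. There C1-C9 and N2-C8 form, while C9-C8 drops to a single bond and C1-N7 drops to a single bond. Paths 4 and 3 both go this way, and they end in `C[C@@H:1]1[N:7]=[N:2][C:8](C)(C)[C@H:9]1C1CC1` and `C[C@H:1]1[N:7]=[N:2][C:8](C)(C)[C@H:9]1C1CC1`, two products that differ in configuration at C1 alone. Paths 2 and 1 go the other way: C1-C8 and N2-C9 form, and the products are `C[C@@H:1]1[N:7]=[N:2][C@H:9](C2CC2)[C:8]1(C)C` and `C[C@H:1]1[N:7]=[N:2][C@H:9](C2CC2)[C:8]1(C)C`, which again differ in configuration at C1 alone.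

From these structures one would expect paths 3 and 4 to bring the methyl-bearing C1 to the alkene end with only a hydrogen and a cyclopropyl group. The forecaster expected that paths 1 and 2 would force alkyl groups together around the new carbon-carbon bond and would have the greater barriers. Within paths 3 and 4, the cis arrangement of path 3 should suffer a penalty that the trans arrangement of path 4 would avoid. Within paths 1 and 2, the relation of methyl and cyclopropyl should matter less, but path 1 should still lie a little below path 2.

Unless something else is named, an energy here is an electronic energy at ωB97M-V/def2-TZVP on geometries from B3LYP-D3(BJ)/def2-SVP in the gas phase and a barrier is counted from the separated molecules. On the order of the four barriers, the blind forecast that the barriers would rise in the order path 4, path 3, path 1 and path 2 holds as far as the calculation tells them apart: in rising order of the barrier in electronic energy above the separated molecules at ωB97M-V/def2-TZVP//B3LYP-D3(BJ)/def2-SVP in the gas phase: path 4, 16.5 kcal/mol, and path 3, 17.1 kcal/mol, about the same; path 1, 18.9 kcal/mol, and path 2, 18.9 kcal/mol, about the same.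

Paths 4 and 3 share one pair of new bonds, and the barrier in electronic energy above the separated molecules at ωB97M-V/def2-TZVP//B3LYP-D3(BJ)/def2-SVP in the gas phase of path 3 and that of path 4 lie 0.6 kcal/mol apart, which counts as about the same. Path 4 and path 3 lie too close to name a winner. Path 2 has the other pair of new bonds, and the barrier in electronic energy above the separated molecules at ωB97M-V/def2-TZVP//B3LYP-D3(BJ)/def2-SVP in the gas phase of path 2 lies 2.4 kcal/mol above that of path 4. Path 1 makes that other pair as well, and the barrier in electronic energy above the separated molecules at ωB97M-V/def2-TZVP//B3LYP-D3(BJ)/def2-SVP in the gas phase of path 1 lies 2.4 kcal/mol above that of path 4.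

What do the four saddle points look like? Each has the reacting atoms in a ring of five atoms. By bond order is meant the Wiberg bond order in the IAO basis, by charge the IAO charge, at B3LYP-D3(BJ)/def2-SVP. The transition state is early in all four paths. Taking the paths one at a time, the two forming bonds have made 31% of their change in bond order on average at the transition state of path 4. That saddle point has a synchronicity of 0.92 at the transition state of path 4. For path 2, whose new bonds are C1-C8 and N2-C9, the two forming bonds have made 33% of their change in bond order on average at the transition state of path 2, and at the transition state of path 2, C1-C8 and N2-C9 are about equally far along. The calculation has a synchronicity of 0.94 at the transition state of path 2. The next case is path 1, where the two forming bonds have made 33% of their change in bond order on average at the transition state of path 1. C1-C8 and N2-C9 are about equally far along at the transition state of path 1. The saddle point of path 1 has a synchronicity of 0.94 at the transition state of path 1. Back on the bonds C1-C9 and N2-C8, the two forming bonds have made 32% of their change in bond order on average at the transition state of path 3, and C1-C9 and N2-C8 are about equally far along at the transition state of path 3. The optimised structure of path 3 has a synchronicity of 0.94 at the transition state of path 3.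

How is charge spread over the two alkene carbons at these saddle points? Path 4 has -0.16 e on C9 at the transition state of path 4 and 0.01 e on C8. Path 2 has -0.16 e on C9 at the transition state of path 2 and 0.00 e on C8. Path 1 has -0.16 e on C9 at the transition state of path 1 and 0.01 e on C8. Path 3 has -0.16 e on C9 at the transition state of path 3 and 0.01 e on C8. At the two ends of the chain, path 4 has -0.12 e on C1 at the transition state of path 4 and -0.13 e on N2. The same two atoms on path 2 carry -0.13 e on C1 at the transition state of path 2 and -0.11 e on N2.

The four rings differ in their new bonds and in the configuration at C1, and the last question concerns the products. On the product side, in rising order of the reaction energy in electronic energy between the separate, relaxed molecules of the two sides at ωB97M-V/def2-TZVP//B3LYP-D3(BJ)/def2-SVP in the gas phase: path 4, -42.7 kcal/mol; path 3, -41.2 kcal/mol; path 2, -40.0 kcal/mol, and path 1, -39.5 kcal/mol, about the same.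

Does the reaction energy go along with the barrier here?

Among the four paths, in every pair that differs in both, the lower barrier in electronic energy above the separated molecules at ωB97M-V/def2-TZVP//B3LYP-D3(BJ)/def2-SVP in the gas phase goes with the lower reaction energy between the separate, relaxed molecules of the two sides.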